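`C/[N+:1]([CH2-:7])=[CH:4]/c1ccccc1.FC(F)[C:5]#[CH:9]`

Let us begin with the ring of five atoms in which the bonds change: N1, C7, C5, C9 and C4. We write the step on the board as drawn, `C/[N+:1]([CH2-:7])=[CH:4]/c1ccccc1.FC(F)[C:5]#[CH:9]>>C[N:1]1[CH2:7][C:5](C(F)F)=[CH:9][C@@H:4]1c1ccccc1`. As drawn, from left to right, this step is a 1,3-dipolar cycloaddition of an azomethine ylide to an alkyne.

The left partner carries a positive formal charge on N1 and a negative formal charge on C7. N1 also holds a methyl group, and a double bond joins it to C4, which bears the phenyl group. The right partner has a triple bond between C5 and C9, with the difluoromethyl group on C5 and a hydrogen on C9.

Reading across the arrow, we see C4 joined to C9 and C7 joined to C5, so two new bonds form, C4-C9 and C7-C5, and a ring closes. C4-N1 drops to a single bond, and C9-C5 drops to a double bond. The drawn product is a five-membered ring that holds N1, with its double bond between C5 and C9. The difluoromethyl group stands on C5, next to C7, and the phenyl group stands on C4, next to C9, which is now a stereocentre's neighbour in the ring.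

We need two conventions to follow the path. Unless something else is named, barriers are counted from the complex of the two partners and given in electronic energy, in the gas phase, at B3LYP-D3(BJ)/def2-SVP. The bond orders are of Wiberg's kind, in the IAO basis and the charges are IAO charges.

We put a finger on C4 and C9, and another on C7 and C5. Once 3% of the stretch of the path in which the bonds change lies behind, the electronic energy at B3LYP-D3(BJ)/def2-SVP in the gas phase has come to 2.3 kcal/mol above the complex of the two partners; C4-C9 measures 2.74 Å (bond order 0.08), C7-C5 measures 2.79 Å (0.07).

Where does the transition state lie? The transition state comes at 27% of the stretch of the path in which the bonds change.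

How high does it stand? In the calculation the climb comes out as a barrier of 4.0 kcal/mol in electronic energy above the complex of the two partners at B3LYP-D3(BJ)/def2-SVP in the gas phase. Beside it stands a barrier of 3.7 kcal/mol in electronic energy above the complex of the two partners at ωB97M-V/def2-TZVP//B3LYP-D3(BJ)/def2-SVP in the gas phase.

How far has the change in bond order come at the transition state? The two forming bonds have made 18% of their change in bond order at the transition state, on average: by that measure (under 40% early, over 60% late) it is early; where it lies on the way, in per cent of the stretch, is another measure. The path has a single stage.

We turn once more to the pairs C4 and C9, C7 and C5. Once 76% of the stretch of the path in which the bonds change lies behind, the electronic energy at B3LYP-D3(BJ)/def2-SVP in the gas phase has come to 32.1 kcal/mol below the complex of the two partners; C4-C9 measures 1.92 Å (bond order 0.78), C7-C5 measures 1.78 Å (0.84).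

The point at 76% of that stretch is not the path's end: its energy stands 45.9 kcal/mol above the minimum at the product end of the path. For the whole step the calculation gives a -78.0 kcal/mol reaction energy in electronic energy between the minima at the two ends of the path at B3LYP-D3(BJ)/def2-SVP in the gas phase.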